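`N#C[C:8]1(C#N)[CH2:7][N:4]1c1ccc(-c2ccc(F)cc2)cc1`

A: The bonds at issue are C8-C7 and N4-C7, in this step as drawn: `N#C[C:8]1(C#N)[CH2:7][N:4]1c1ccc(-c2ccc(F)cc2)cc1>>N#C[C-:8](C#N)[N+:4](c1ccc(-c2ccc(F)cc2)cc1)=[CH2:7]`. C8-C7 breaks, and N4-C7 gains double-bond character.

B: As drawn, from left to right, this step is a ring opening of an aziridine to an azomethine ylide. What sits on the reacting atoms?

A: The reactant is drawn with a three-membered ring. C8, C7 and N4 make up that ring. C8 carries two cyano groups, and C7 is a methylene carbon. N4 bears a phenyl ring, and that ring holds a fluorophenyl ring at its para position.

B: And the other side of the arrow?

A: C8 and C7 are no longer bonded. C7 is a methylene end, joined to N4 by a double bond. The drawing puts a formal positive charge on N4 and a formal negative charge on C8, which keeps both cyano groups.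

B: That leaves several open questions. How long is C8-C7 at the transition state, and how far has each bond come there? Does the negative charge drawn on C8 already show at that point?

A: Take the length of the ring bond. The optimised structures have a C8-C7 distance of 1.52 Å at the reactant end of the path and a C8-C7 distance of 2.00 Å at the transition state.

B: What do the bond orders say at that geometry?

A: Bond orders are Wiberg bond orders in the IAO basis and charges are IAO charges, at B3LYP-D3(BJ)/def2-SVP. The breaking bond has a bond order of 0.51 for C8-C7 at the transition state, and C8-C7 has made 57% of its change in bond order. Its neighbour in the ring has a bond order of 1.23 for N4-C7.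

B: Where does that place the saddle point between reactant and product?

A: This is a central transition state, and along the path the bonds change in one stage.

B: Now the charges. What happens on the two carbons of the breaking bond?

A: The calculation places a charge of 0.05 e on C8 at the reactant end of the path and a charge of -0.04 e on C8 at the transition state. At the methylene end it places a charge of -0.12 e on C7 at the reactant end of the path and a charge of -0.10 e on C7 at the transition state.

B: How high is the climb to that point?

A: Barriers are counted from the reactant at its lowest located minimum; unless something else is named they are given in electronic energy, in the gas phase, at ωB97M-V/def2-TZVP//B3LYP-D3(BJ)/def2-SVP. The climb comes out as a 32.4 kcal/mol barrier in electronic energy above the reactant at its lowest located minimum at ωB97M-V/def2-TZVP//B3LYP-D3(BJ)/def2-SVP in the gas phase.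

B: And where does the step end?

A: The calculation closes the step with a reaction energy in electronic energy between the separate, relaxed molecules of the two sides at ωB97M-V/def2-TZVP//B3LYP-D3(BJ)/def2-SVP in the gas phase that comes to 6.4 kcal/mol.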